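`C/[C:3](N)=[CH:4]/C[C:1](=O)[NH2:9]`

Reading the drawing: C3 carries a methyl group and an amino group and is double-bonded to C4, while C4 carries one hydrogen and a methylene group that links it to C1, the carbonyl carbon of an amide whose nitrogen is N9: `C/[C:3](N)=[CH:4]/C[C:1](=O)[NH2:9]>>C[C:3](N)([C@@H:4]1C[C:1]1=O)[NH2:9]`. The class of this step gathers steps that start from one molecule, drawn from two public data sets and recomputed alike, in each of which, as here, a carbon-carbon bond forms, a carbon-nitrogen bond forms, a carbon-nitrogen bond breaks and a carbon-carbon double bond becomes a single bond. The sorting looks at the changing bonds and at which of them share an atom, at nothing beyond in the molecule; the members hold up to 10 non-hydrogen atoms. The reactant is an open chain of five carbons, an enamine at one end and a primary amide at the other. In this step N9 passes from C1 to C3: the C1-N9 bond breaks and the C3-N9 bond forms. C1 takes C4 as its new partner through the new C1-C4 bond, and C3-C4 drops to a single bond. At the saddle point C1, C4, C3 and N9 form a ring of four atoms. The product has a new three-membered ring of C1, C4 and the methylene carbon, a cyclopropanone with its carbonyl at C1. C4 is now a drawn stereocentre bearing one hydrogen and C3 as its side chain, and C3 is a saturated carbon bearing the methyl group, two amino groups and C4. On geometries from B3LYP-D3(BJ)/def2-SVP throughout: electronic energies in the gas phase, with barriers from the minimum at the reactant end of the path. At M06-2X/def2-TZVP this step's barrier is 75.1 kcal/mol, at ωB97M-V/def2-TZVP 74.6 kcal/mol: a move by -0.5 kcal/mol. Of its class 182 steps are computed alike: for them that move has a median of -1.1 kcal/mol, and eight of ten lie between -2.2 kcal/mol and -0.2 kcal/mol: this step lies inside that span. In eight of ten or more of these steps the class's median, added to the barrier at M06-2X/def2-TZVP, gave the barrier at ωB97M-V/def2-TZVP to within 1.1 kcal/mol: on a next step of the class computed alike allow for that much. This step's own barriers, 75.1 kcal/mol at M06-2X/def2-TZVP and 74.6 kcal/mol at ωB97M-V/def2-TZVP, differ by 0.5 kcal/mol; the sum with the median, 74.0 kcal/mol, is 0.6 kcal/mol off, within the allowance; on this step the median added makes the miss larger, not smaller. The 182 steps counted include this step.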